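For `C[C:9](=[O:7])[N:8](C)[Si:4](C)(C)c1ccoc1>>C/[C:9]([O:7][Si:4](C)(C)c1ccoc1)=[N:8]\C`, with Si4-O7 to be made and Si4-N8 to be broken, what does each labelled atom bear on either side of the arrow? As drawn, from left to right, this step is a 1,3-shift of a silyl group from nitrogen to oxygen. The reactant `C[C:9](=[O:7])[N:8](C)[Si:4](C)(C)c1ccoc1` is an amide with silicon on its nitrogen. C9 is the carbonyl carbon: it bears one methyl group, a double bond to O7 and a single bond to N8. N8 has three single bonds, to C9, to a methyl group and to Si4. O7 is bonded to C9 alone. Si4 has four single bonds: to N8, to two methyl groups and to a carbon of a furan ring. That ring has five atoms, four carbons and one oxygen. The ring carbon bonded to silicon is separated from the ring oxygen by one further ring carbon. No bond of the furan ring is among those that change, and the same goes for the bonds from Si4 to its two methyl groups and to the ring, and for the methyl bonds on C9 and N8. The changes lie within the four atoms Si4, O7, N8 and C9. Si4-O7 forms and Si4-N8 breaks. N8-C9 rises to a double bond and C9-O7 drops to a single bond. The product `C/[N:8]=[C:9](\C)[O:7][Si:4](C)(C)c1ccoc1` is a silyl imidate: O7 now bears C9 and Si4, and N8 bears its methyl group and a double bond to C9. Both barriers count from the reactant at its lowest located minimum, at B3LYP-D3(BJ)/def2-SVP in the gas phase, with geometries and harmonic frequencies of that level; in this class one molecule passes through the saddle point. The energy that vibrations keep at absolute zero, the zero-point energy, differs between starting point and saddle point: that difference is added. A correction of -1.0 kcal/mol leads from 18.3 kcal/mol in electronic energy to 17.3 kcal/mol with zero-point energy. In the 104 reactions counted for this class the median correction is -0.5 kcal/mol, four in five from -0.8 kcal/mol to -0.3 kcal/mol. Taking 0.5 kcal/mol off the electronic barrier of each of these reactions gave the one with zero-point energy to within 0.3 kcal/mol in at least four cases in five: the margin to keep. Here: 18.3 kcal/mol less 0.5 kcal/mol leaves 17.8 kcal/mol, against 17.3 kcal/mol computed: 0.5 kcal/mol apart, outside the margin.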